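Notes to self on the ring opening of `O[c:7]1[n:3][n:8][o:6][n:5]1`. Start with what is drawn. The reactant is a five-membered ring made of one carbon, three nitrogens and one oxygen. C7 is the only carbon and it carries the hydroxyl group outside the ring. Inside the ring C7 sits between N3 and N5. N3 is bonded to N8, N8 to O6, and O6 to N5, which closes the loop back to C7. All the ring atoms other than C7 bear nothing but their ring neighbours.

The products are `[N:8]#[N:3]` and `O[C:7]#[N+:5][O-:6]`. Reading one side against the other, C7-N3 breaks and O6-N8 breaks, so the N8-N3 pair leaves as a molecule of its own. The remaining three ring atoms, C7, N5 and O6, stay linked as a chain, still with the hydroxyl group on C7, and are drawn with a formal positive charge on N5 and a formal negative charge on O6. At the saddle point the reacting atoms form a ring of five atoms. The whole step is `O[c:7]1[n:3][n:8][o:6][n:5]1>>[N:8]#[N:3].O[C:7]#[N+:5][O-:6]`.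

How high is the barrier, and how far does the number depend on the level chosen for the energy? Convention before anything else: barriers are counted from the minimum at the reactant end of the path; unless something else is named they are given in electronic energy, in the gas phase, at B3LYP-D3(BJ)/def2-SVP. The saddle point and both minima were optimised at that level, and every other level below is a single point on those structures.

For the geometry's own level the calculation gives a 16.3 kcal/mol barrier in electronic energy above the minimum at the reactant end of the path at B3LYP-D3(BJ)/def2-SVP in the gas phase. Going with it is a -2.2 kcal/mol reaction energy in electronic energy between the minima at the two ends of the path at B3LYP-D3(BJ)/def2-SVP in the gas phase.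

What does the dispersion term do here? Taking it away leaves a 16.4 kcal/mol barrier in electronic energy above the minimum at the reactant end of the path at B3LYP/def2-SVP//B3LYP-D3(BJ)/def2-SVP in the gas phase. Put as a shift, at B3LYP-D3(BJ)/def2-SVP, in electronic energy, the D3(BJ) dispersion term moves the barrier, counted from the minimum at the reactant end of the path, by 0.1 kcal/mol, which counts as about the same.

Next level in the list, with the other basis set. The single points yield a 24.2 kcal/mol barrier in electronic energy above the minimum at the reactant end of the path at M06-2X/def2-TZVP//B3LYP-D3(BJ)/def2-SVP in the gas phase, and alongside it a -2.0 kcal/mol reaction energy in electronic energy between the minima at the two ends of the path at M06-2X/def2-TZVP//B3LYP-D3(BJ)/def2-SVP in the gas phase. Against the geometry's own level, in electronic energy in the gas phase, the change from B3LYP-D3(BJ)/def2-SVP to M06-2X/def2-TZVP//B3LYP-D3(BJ)/def2-SVP raises the barrier, counted from the minimum at the reactant end of the path, by 7.9 kcal/mol.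

Then the fourth level. Here I get a 25.5 kcal/mol barrier in electronic energy above the minimum at the reactant end of the path at ωB97M-V/def2-TZVP//B3LYP-D3(BJ)/def2-SVP in the gas phase. The two ends of the path are separated by a 2.5 kcal/mol reaction energy in electronic energy between the minima at the two ends of the path at ωB97M-V/def2-TZVP//B3LYP-D3(BJ)/def2-SVP in the gas phase. As for the shift, in electronic energy in the gas phase, the change from B3LYP-D3(BJ)/def2-SVP to ωB97M-V/def2-TZVP//B3LYP-D3(BJ)/def2-SVP raises the barrier, counted from the minimum at the reactant end of the path, by 9.2 kcal/mol.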